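`C[C:3](/[CH:5]=[CH:1]\[CH:4]=[CH2:6])=[CH2:2]`

C6-C2 is the one bond that has to be made, and it forms between the two methylene ends of the chain. Nothing has to be broken outright: no atom leaves, and every carbon stays attached to the neighbours it starts with. What changes along the chain is the placing of the double bonds. C3-C2 drops to a single bond, C5-C1 drops to a single bond, and C6-C4 drops to a single bond. In the same step, C5-C3 rises to a double bond and C4-C1 rises to a double bond.

The starting material is `C=C/C=C\C(=C)C`, with the labels `C[C:3](/[CH:5]=[CH:1]\[CH:4]=[CH2:6])=[CH2:2]`. It is an open chain of six carbons, running C2, C3, C5, C1, C4, C6, with double and single links in turn. C2 and C6 are the methylene ends. C5, C1 and C4 each carry one hydrogen. C3 carries no hydrogen and bears a methyl group, the one substituent on the chain. The central double bond is drawn cis, with C3 and C4 on the same side of it. The methyl group therefore stands next to C2, one of the two carbons being joined, and not on either of them. C6, the other carbon being joined, has C4 as its neighbour and carries hydrogens alone.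

The product is `CC1=CC=CCC1`, with the labels `C[C:3]1=[CH:5][CH:1]=[CH:4][CH2:6][CH2:2]1`. It is a six-membered carbon ring with two double bonds, linked through one single bond, and one methyl group on the ring. Reactant and product are isomers, with the same seven carbons. Going round the ring, the atoms stand in the order C3, C5, C1, C4, C6, C2. C2 and C6 are now neighbouring ring methylene groups, the saturated stretch of the ring. The methyl group stays on C3, which is now a doubly bonded ring carbon flanked by C2 and C5.

A card of this reaction's class is counted over 39 reactions that we have computed ourselves, each with a path that joins its two ends; each is, as drawn, a 6 pi electrocyclic ring closure; all of them start from a 2-substituted hexatriene. The level is ωB97M-V/def2-TZVP//B3LYP-D3(BJ)/def2-SVP in the gas phase, the energies are electronic, and a barrier counts from the minimum at the reactant end of the path. From 21.2 kcal/mol to 24.1 kcal/mol run the middle eight tenths of the card's barriers; the median of all is 22.8 kcal/mol. As an estimate for a member left out, the median of the others has a mean absolute error of 1.0 kcal/mol; for 90% of the members it lies within two kcal/mol. This reaction's own estimate, made without it, is 22.8 kcal/mol. The barrier from the calculation itself is 24.4 kcal/mol. Against the card's middle eight tenths this barrier lies over the span's upper end. At 1.6 kcal/mol too low, the estimate's miss is larger than the card's mean error of 1.0 kcal/mol. At the saddle point, for C6-C2 eight of ten of the card's reactions have 2.27 Å to 2.29 Å, the card estimates 2.28 Å, and the calculation gives 2.27 Å. As judged by how far its bonds have changed, the saddle point is central.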